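`C/[CH:8]=[CH:9]\[C:6](N)(O)[CH:2]=O`

Four atoms carry everything that changes here: C2, C6, C9 and C8, which form a ring of four reacting atoms at the saddle point. In the reactant `C/[CH:8]=[CH:9]\[C:6](N)(O)[CH:2]=O`, C6 bears the amino group, the hydroxyl group and the formyl carbon C2, and it is joined to C9 of the alkene. C8, the other alkene carbon, holds the methyl group.

What has to happen to reach `C[CH:8]([CH:2]=O)/[CH:9]=[C:6](\N)O`? The formyl group moves from one end of the three-carbon unit to the other. C6-C2 breaks and C2-C8 forms. Within the chain, C9-C8 drops to a single bond and C6-C9 rises to a double bond. The amino and hydroxyl groups stay on C6, which ends as an alkene carbon, while C8 ends with four single bonds.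

At which level were the structures found, and how are the energies counted? For all that comes next, the level is B3LYP-D3(BJ)/def2-SVP in the gas phase and the energies are given in electronic energy, unless something else is named; a barrier is counted from the minimum at the reactant end of the path. The saddle point and the minima on both sides were optimised there, and each other level is a single point on those structures.

That leaves the open questions. How high is the climb to the four-membered arrangement? By how much does the answer move when the level is changed while the structures stay as they are?

The smallest change of level is to take away the dispersion term and keep everything else. According to the calculation, at B3LYP-D3(BJ)/def2-SVP, in electronic energy, the D3(BJ) dispersion term moves the barrier, counted from the minimum at the reactant end of the path, by 0.7 kcal/mol, which counts as about the same.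

What happens on going to the next level in line? The calculation finds that going from B3LYP-D3(BJ)/def2-SVP to M06-2X/def2-TZVP//B3LYP-D3(BJ)/def2-SVP, in electronic energy in the gas phase, raises the barrier, counted from the minimum at the reactant end of the path, by 5.8 kcal/mol.

And for the remaining level? Here the calculation finds that going from B3LYP-D3(BJ)/def2-SVP to ωB97M-V/def2-TZVP//B3LYP-D3(BJ)/def2-SVP, in electronic energy in the gas phase, raises the barrier, counted from the minimum at the reactant end of the path, by 8.1 kcal/mol.

With the shifts told, what are the barriers themselves? For this migration of the formyl group, the calculation gives the whole series: the barrier in electronic energy above the minimum at the reactant end of the path in the gas phase, always with the saddle point and the minima on both sides as optimised at B3LYP-D3(BJ)/def2-SVP, comes to 52.3 kcal/mol at B3LYP-D3(BJ)/def2-SVP, 53.1 kcal/mol at B3LYP/def2-SVP, 58.1 kcal/mol at M06-2X/def2-TZVP and 60.4 kcal/mol at ωB97M-V/def2-TZVP.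

The other quantity to ask about is the energy of the product minimum against the reactant minimum. How does it stand at the level of the geometry? The calculation gives a reaction energy of -9.8 kcal/mol in electronic energy between the minima at the two ends of the path at B3LYP-D3(BJ)/def2-SVP in the gas phase.

And with the dispersion term left out? The calculation gives a reaction energy of -9.5 kcal/mol in electronic energy between the minima at the two ends of the path at B3LYP/def2-SVP//B3LYP-D3(BJ)/def2-SVP in the gas phase.

For the next level the calculation gives a reaction energy of -8.4 kcal/mol in electronic energy between the minima at the two ends of the path at M06-2X/def2-TZVP//B3LYP-D3(BJ)/def2-SVP in the gas phase.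

For the remaining level the calculation gives a reaction energy of -7.6 kcal/mol in electronic energy between the minima at the two ends of the path at ωB97M-V/def2-TZVP//B3LYP-D3(BJ)/def2-SVP in the gas phase.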